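Question: for the loss of carbon monoxide from `C#CCC(=O)C#N` with migration of the cyano group, how high is the barrier, how long are the changing bonds at the saddle point, and where on the path does the saddle point lie?

The forecaster could see the drawn structures, the list of bonds that change, and the method to be used; it could see no energy, no length and no bond order. The labelled reaction is `N#[C:2][C:5](=[O:6])[CH2:1][C:3]#[CH:4]>>N#[C:2][CH:4]=[C:3]=[CH2:1].[O+:6]#[C-:5]`. In the reactant the carbonyl carbon C5 carries the cyano carbon C2 on one side and the methylene carbon C1 on the other. C1 is joined to C3, and C3 is joined by a triple bond to the terminal carbon C4. In the products C5 keeps only O6 and leaves as `[C-:5]#[O+:6]`. The cyano group now stands on C4 of the allene `[CH2:1]=[C:3]=[CH:4][C:2]#N`. Read off the drawings, C5-C2 breaks, C5-C1 breaks, and C4-C2 forms. C3-C4 drops to a double bond, C1-C3 rises to a double bond, and C5-O6 rises to a triple bond. The atoms C2, C5, C1, C3 and C4 make up a ring of five at the transition state, and O6 stands outside that ring.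

The forecaster reasoned that all of this would happen in one cyclic reorganisation of the bonds around those five carbons. It thought that the cyano group should be able to bridge two carbons during its migration, and that carbon monoxide should be a willing leaving fragment. Against this, the forecaster argued that the cyano carbon would have to lean over toward a terminal alkyne carbon that starts at a distance, and that the alkyne would have to bend out of linearity. The forecaster judged that breaking two carbon-carbon single bonds in the same step should be costly, and it therefore expected a high barrier. For the geometry, the forecaster pictured the departing bond from the carbonyl carbon to the cyano carbon as clearly stretched, and it expected the new bond to the alkyne end to be still longer than that. With bond making and bond breaking assumed to stand at about the same stage, the forecaster concluded that the transition state should sit centrally on the path.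

Now the calculation, beginning with the geometry of the migrating group. The new bond appears in the optimised saddle point as C4-C2 measuring 1.57 Å at the transition state, against C4-C2 measuring 1.43 Å at the product end of the path. The blind forecast of 2.15 Å for C4-C2 at the transition state is 0.58 Å longer than the calculated value. The bond that the cyano carbon gives up starts as C5-C2 measuring 1.48 Å at the reactant end of the path and is found as C5-C2 measuring 1.70 Å at the transition state. On this second length, the forecast of 2.05 Å for C5-C2 is 0.35 Å longer than the calculated value. Set side by side, C5-C2 at the transition state, 1.70 Å, is longer than C4-C2, 1.57 Å. The other bond at the carbonyl carbon goes from C5-C1 measuring 1.53 Å at the reactant end of the path to C5-C1 measuring 2.02 Å at the transition state.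

How far has each bond come? A word on definitions is needed here: bond orders are Wiberg bond orders in the IAO basis and charges are IAO charges, at B3LYP-D3(BJ)/def2-SVP. For the bond being made, C4-C2 has made 78% of its change in bond order at the transition state. For the two bonds being given up, C5-C2 has made 32% of its change in bond order, and C5-C1 has made 55% of its change in bond order. Bond making thus runs ahead of bond breaking, whereas the forecaster had assumed them to stand at about the same stage. Over the whole set, on average the three forming and breaking bonds stand at 55% of their change in bond order. The calculation also assigns the saddle point a synchronicity of 0.79 at the transition state, and the path has a single stage. As to its place on the path, the blind forecast that the transition state would be central holds: the transition state is central.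

Last comes the energy, and its convention has to be fixed: unless something else is named, an energy here is an electronic energy at ωB97M-V/def2-TZVP on geometries from B3LYP-D3(BJ)/def2-SVP in the gas phase, and a barrier is counted from the minimum at the reactant end of the path. The products lie at a reaction energy of -9.0 kcal/mol in electronic energy between the minima at the two ends of the path at ωB97M-V/def2-TZVP//B3LYP-D3(BJ)/def2-SVP in the gas phase. Two other functionals give a barrier in electronic energy above the minimum at the reactant end of the path at B3LYP-D3(BJ)/def2-SVP in the gas phase that comes to 39.8 kcal/mol and a barrier in electronic energy above the minimum at the reactant end of the path at M06-2X/def2-TZVP//B3LYP-D3(BJ)/def2-SVP in the gas phase that comes to 47.6 kcal/mol. The climb that the question asks about is a barrier in electronic energy above the minimum at the reactant end of the path at ωB97M-V/def2-TZVP//B3LYP-D3(BJ)/def2-SVP in the gas phase that comes to 48.5 kcal/mol. The blind forecast of 52.0 kcal/mol for the barrier in electronic energy above the minimum at the reactant end of the path at ωB97M-V/def2-TZVP//B3LYP-D3(BJ)/def2-SVP in the gas phase lies 3.5 kcal/mol over the calculated value.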